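Which nitrogen of `CN=[N+]=[N-]` ends up bonded to the carbon that carries the chlorophenyl group in `C#Cc1ccc(Cl)cc1`?

Labels, for my own later use: in `C[N:2]=[N+:1]=[N-:9]` N2 carries the methyl group, N1 is the middle nitrogen and N9 the terminal one. In `Clc1ccc([C:5]#[CH:7])cc1` C5 carries the chlorophenyl group and C7 carries the hydrogen. Each path makes two new bonds, one at each end of the nitrogen chain and one at each alkyne carbon. The ring that closes has five atoms: N2, N1, N9 and the two alkyne carbons. Every atom of both molecules stays in the product, and the two paths differ only in the pairing of the ends.

The substituted carbon at substituted nitrogen path is drawn as `C[N:2]=[N+:1]=[N-:9].Clc1ccc([C:5]#[CH:7])cc1>>C[n:2]1[n:1][n:9][cH:7][c:5]1-c1ccc(Cl)cc1`. Here N2-C5 forms and N9-C7 forms, giving `Cn1nncc1-c1ccc(Cl)cc1`, with the methyl and chlorophenyl groups on neighbouring ring atoms. The substituted carbon at terminal nitrogen path is drawn as `C[N:2]=[N+:1]=[N-:9].Clc1ccc([C:5]#[CH:7])cc1>>C[n:2]1[n:1][n:9][c:5](-c2ccc(Cl)cc2)[cH:7]1`. Here N2-C7 forms and N9-C5 forms, giving `C[n:2]1[cH:7][c:5](-c2ccc(Cl)cc2)[n:9][n:1]1`, with C7 and its hydrogen standing between the methyl-bearing nitrogen and the carbon with the chlorophenyl group.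

Open questions for these notes: which pairing has the smaller barrier, and by how much? How far has each new bond come at each transition state? Which product lies lower?

Geometry comes ahead of energy. A note for later: by bond order is meant the Wiberg bond order in the IAO basis, by charge the IAO charge, at B3LYP-D3(BJ)/def2-SVP. Each saddle point holds the reacting atoms in a ring of five atoms. The optimised structure on one side has lengths of 2.24 Å for N2-C5 and 2.12 Å for N9-C7 at the transition state of the substituted carbon at substituted nitrogen path. Its rival has lengths of 2.14 Å for N2-C7 and 2.27 Å for N9-C5 at the transition state of the substituted carbon at terminal nitrogen path.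

Now the energies: unless something else is named, barriers are counted from the separated molecules and given in electronic energy, in the gas phase, at ωB97M-V/def2-TZVP//B3LYP-D3(BJ)/def2-SVP. Setting the two saddle points side by side, going from the substituted carbon at substituted nitrogen path to the substituted carbon at terminal nitrogen path raises the barrier in electronic energy above the separated molecules at ωB97M-V/def2-TZVP//B3LYP-D3(BJ)/def2-SVP in the gas phase by 1.2 kcal/mol, from 19.0 kcal/mol to 20.2 kcal/mol. For the question at the top of these notes, the substituted carbon at substituted nitrogen path is favoured over the substituted carbon at terminal nitrogen path, of the paths computed.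

What sets the two saddle points apart? Take the new bonds one pair at a time. Within the one ring, N2-C5 at the transition state of the substituted carbon at substituted nitrogen path, 2.24 Å, is longer than N9-C7, 2.12 Å. Within the other, N9-C5 at the transition state of the substituted carbon at terminal nitrogen path, 2.27 Å, is longer than N2-C7, 2.14 Å. Is a gap in length also a gap in progress? At the transition state of the substituted carbon at substituted nitrogen path, N9-C7 and N2-C5 are about equally far along, and N2-C7 and N9-C5 are about equally far along at the transition state of the substituted carbon at terminal nitrogen path. And where do the saddle points stand along their paths? The transition state is early in both paths.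

Charges next, starting with the two alkyne carbons. The calculation has C5 with a charge of -0.02 e at the transition state of the substituted carbon at substituted nitrogen path and C7 with a charge of -0.21 e. The rival saddle point has C5 with a charge of -0.06 e at the transition state of the substituted carbon at terminal nitrogen path and C7 with a charge of -0.19 e. At the two outer nitrogens, the two paths are about the same in the charge on N2 and the charge on N9, all at the transition state.

Which product lies lower, then, relative to the starting pair? The reaction energy in electronic energy between the separate, relaxed molecules of the two sides at ωB97M-V/def2-TZVP//B3LYP-D3(BJ)/def2-SVP in the gas phase on the substituted carbon at terminal nitrogen path, -76.2 kcal/mol, is lower than that on the substituted carbon at substituted nitrogen path, -74.2 kcal/mol.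

One last look at the barriers, for comparing with the gap above: the barrier in electronic energy above the separated molecules at B3LYP-D3(BJ)/def2-SVP in the gas phase on the substituted carbon at substituted nitrogen path, 13.4 kcal/mol, is lower than that on the substituted carbon at terminal nitrogen path, 14.8 kcal/mol.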